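`O=C[C:2](=[CH2:9])[CH2:7][CH2:4][C:6](C=O)=[CH2:1]`

One bond has to be made and one has to be broken: C9-C1 forms between the two methylene ends, and C7-C4 breaks in the middle of the chain. The four bonds in between trade places. C2-C7 rises to a double bond and so does C4-C6. C9-C2 drops to a single bond and so does C6-C1. Written out with its labels the step is `O=C[C:2](=[CH2:9])[CH2:7][CH2:4][C:6](C=O)=[CH2:1]>>O=C[C:2]([CH2:9][CH2:1][C:6](C=O)=[CH2:4])=[CH2:7]`. The starting material `C=C(C=O)CCC(=C)C=O` carries an aldehyde group on C2 and another on C6, and what comes out is the same molecule with its carbons renumbered.

At the saddle point the reacting atoms C1, C6, C4, C7, C2 and C9 form a ring of six, and the calculation finds it in a boat shape. That structure and the minima on both sides of it were optimised at B3LYP-D3(BJ)/def2-SVP in the gas phase; every other level named below is a single point on those geometries.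

A chemist who meets such a barrier in a paper wants to know what it is tied to. How high is the climb here, and what happens to the number when the energy is evaluated at another level? A word on conventions comes before the numbers: energies are given in electronic energy at B3LYP-D3(BJ)/def2-SVP in the gas phase, unless something else is named, and a barrier is counted from the reactant at its lowest located minimum.

The shifts come before the barriers, one level after another. Set against B3LYP-D3(BJ)/def2-SVP, B3LYP/6-31G(d)//B3LYP-D3(BJ)/def2-SVP raises the barrier, counted from the reactant at its lowest located minimum, by 3.5 kcal/mol, both in electronic energy in the gas phase. Next the two M06-2X levels: set against B3LYP-D3(BJ)/def2-SVP, M06-2X/6-311+G(d,p)//B3LYP-D3(BJ)/def2-SVP raises the barrier, counted from the reactant at its lowest located minimum, by 3.9 kcal/mol, both in electronic energy in the gas phase. Set against B3LYP-D3(BJ)/def2-SVP, M06-2X/def2-TZVP//B3LYP-D3(BJ)/def2-SVP raises the barrier, counted from the reactant at its lowest located minimum, by 4.6 kcal/mol, both in electronic energy in the gas phase. Then the last pair of levels: set against B3LYP-D3(BJ)/def2-SVP, ωB97X-D/6-311+G(d,p)//B3LYP-D3(BJ)/def2-SVP raises the barrier, counted from the reactant at its lowest located minimum, by 6.1 kcal/mol, both in electronic energy in the gas phase. Set against B3LYP-D3(BJ)/def2-SVP, ωB97X-D/def2-TZVP//B3LYP-D3(BJ)/def2-SVP raises the barrier, counted from the reactant at its lowest located minimum, by 6.6 kcal/mol, both in electronic energy in the gas phase.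

Now the heights themselves, in the same order of levels: the barrier in electronic energy above the reactant at its lowest located minimum in the gas phase, always with the saddle point and the minima on both sides as optimised at B3LYP-D3(BJ)/def2-SVP, comes to 38.1 kcal/mol at B3LYP-D3(BJ)/def2-SVP, 41.6 kcal/mol at B3LYP/6-31G(d), 42.0 kcal/mol at M06-2X/6-311+G(d,p), 42.8 kcal/mol at M06-2X/def2-TZVP, 44.2 kcal/mol at ωB97X-D/6-311+G(d,p) and 44.7 kcal/mol at ωB97X-D/def2-TZVP.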